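The reaction is `CO/[CH:6]=[N:2]/[CH3:4]>>CO[C-:6]=[N+:2]=[CH2:4].[H][H]`; C6 carries the methoxy group and H6, and N2 carries C4, a methyl carbon that holds H4 among its three hydrogens. In this step a hydrogen-hydrogen bond forms, two carbon-hydrogen bonds break and a carbon-nitrogen single bond becomes a double bond; the steps of its class, steps that start from one molecule, taken from two public data sets and computed anew, all share this pattern of bonds between the same elements. The sorting looks at the changing bonds and at which of them share an atom, at nothing beyond in the molecule; the members hold up to 7 non-hydrogen atoms. The reactant is an open chain of five non-hydrogen atoms: the methyl carbon of the methoxy group, its oxygen, C6, N2 and C4. C6 is joined to N2 by a carbon-nitrogen double bond, and the drawing places the methoxy group and C4 on opposite sides of that double bond, with H6 on the side of C4. H6 is bound to C6 and H4 to C4; these two carbons are both joined to N2 and have no direct bond between them. One molecule enters the step and two leave it. C6-H6 and C4-H4 break, and H6-H4 forms, giving dihydrogen. In the other product, `[CH2:4]=[N+:2]=[C-:6]OC`, N2-C4 rises to a double bond. N2 now bears two double bonds and a formal positive charge, C6 bears a formal negative charge, and C4 is a methylene end with two hydrogens. Barriers from the minimum at the reactant end of the path, in electronic energy, in the gas phase, on geometries optimised at B3LYP-D3(BJ)/def2-SVP. -0.2 kcal/mol: by so much this step's barrier moves from M06-2X/def2-TZVP, 86.1 kcal/mol, to ωB97M-V/def2-TZVP, 85.9 kcal/mol. For that change the class's median is +0.1 kcal/mol over 49 steps computed alike; eight of ten lie between -0.5 kcal/mol and +0.5 kcal/mol; this step lies inside that span. A small median move, +0.1 kcal/mol: the allowance is what to mind; for a next step computed alike expect the barrier at ωB97M-V/def2-TZVP within 0.6 kcal/mol of its barrier at M06-2X/def2-TZVP plus the class's median: the sum lay that near in eight of ten or more of the steps counted. Left as it stands, this step's 86.1 kcal/mol at M06-2X/def2-TZVP lies 0.2 kcal/mol from its barrier at ωB97M-V/def2-TZVP; once the median is added the distance is 0.3 kcal/mol (the sum: 86.2 kcal/mol): within the allowance; on this step the median added makes the miss larger, not smaller. This step is one of the 49 steps counted.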